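When these two molecules close a ring in one step, how far have the two new bonds come at the saddle point, and how high is the climb to it?

Start with who is who: partner A is `[CH2:5]=[N+:9](C)[N-:1]C(=O)OC`, which bears N1, C5 and N9, and partner B is `[CH2:3]=[CH:2]C=O`, which bears C2 and C3. Written with labels, the step is `COC(=O)[N-:1][N+:9](C)=[CH2:5].O=C[CH:2]=[CH2:3]>>COC(=O)[N:1]1[N:9](C)[CH2:5][C@H:2](C=O)[CH2:3]1`. In partner A, N1 carries the formal negative charge and the methyl carbamate carbonyl, N9 carries the formal positive charge and a methyl group, and C5 is a methylene end. In partner B, C2 bears the aldehyde group and C3 is the methylene end.

Reading the drawings: C5-C2 forms and N1-C3 forms. The product ring has five atoms, and the aldehyde group stands on C2 next to C5. C5-N9 drops to a single bond, and C2-C3 drops to a single bond as well.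

How long are the new bonds at the saddle point? The optimised exo structure, with the aldehyde carbonyl s-trans to the C2-C3 double bond, has lengths of 2.44 Å for C5-C2 and 2.10 Å for N1-C3 at the transition state. For reference, the finished ring shows a C5-C2 distance of 1.56 Å at the product end of the path and an N1-C3 distance of 1.47 Å.

How much bonding is there already? A definition is needed here: by bond order is meant the Wiberg bond order in the IAO basis, by charge the IAO charge, at B3LYP-D3(BJ)/def2-SVP. In these terms, the bond order of C5-C2 at the transition state, 0.24, is smaller than that of N1-C3, 0.36. The two old double bonds appear as C5-N9 with a bond order of 1.47 at the transition state and C2-C3 with a bond order of 1.50. As an overall gauge, the two forming bonds have made 30% of their change in bond order on average. Where on the path does that put it? In the calculation, this is an early transition state.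

Which partner hands over electrons? At this point partner A has given up 0.13 e of charge at the transition state.

Now the energies, with the convention up front: energies are given in electronic energy at ωB97M-V/def2-TZVP//B3LYP-D3(BJ)/def2-SVP in the gas phase, unless something else is named, and a barrier is counted from the complex of the two partners. The climb comes out as a barrier in electronic energy above the complex of the two partners at ωB97M-V/def2-TZVP//B3LYP-D3(BJ)/def2-SVP in the gas phase that comes to 6.9 kcal/mol. Where does the step end? The computed path closes with a reaction energy in electronic energy between the minima at the two ends of the path at ωB97M-V/def2-TZVP//B3LYP-D3(BJ)/def2-SVP in the gas phase that comes to -42.0 kcal/mol.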